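`CC/[N:3]=[C:5](\C)[N:8](C1CC1)[C:1](C)=O>>CC[N:3](/[C:5](C)=[N:8]/C1CC1)[C:1](C)=O`

`CCC[N:8]([C:1](C)=O)/[C:5](C)=[N:3]/CC>>CCC/[N:8]=[C:5](\C)[N:3](CC)[C:1](C)=O`

Each of the two reactions drawn here, read from left to right, is a 1,3-shift of an acyl group between the two nitrogens of an amidine.

Both reactions start from one common core. In each reactant, the amidine carbon C5 carries a methyl group and stands between two nitrogens: it is double-bonded to N3, which bears an ethyl group, and single-bonded to N8. N8 also bears an acetyl group, attached through its carbonyl carbon, C1. In both reactions the acetyl group travels from one nitrogen to the other: C1-N3 forms and C1-N8 breaks. In the same change, N8-C5 rises to a double bond and C5-N3 drops to a single bond. The ethyl group stays on N3, and the methyl group stays on C5.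

One group separates the two reactions, and it sits directly on N8, a reacting atom that loses one bond and gains another. The cyclopropyl member has a cyclopropyl group there, attached through a ring carbon. The propyl member has a propyl group there, attached through the end of its chain. Each product is an amidine with the acetyl and ethyl groups on N3, while N8 is now the imine nitrogen and keeps its cyclopropyl or propyl group.

A gap is called only where it is larger than 1.0 kcal/mol; the zero of both barriers is the reactant at its lowest located minimum; no structure is optimised anew for the other kind of energy: geometries and harmonic frequencies are those of B3LYP-D3(BJ)/def2-SVP; the level B3LYP-D3(BJ)/def2-SVP and the gas phase apply to every barrier here; to get the zero-point-corrected energy, the harmonic vibrations' zero-point energy is added to the electronic energy.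

The barriers in electronic energy are 29.9 kcal/mol for the cyclopropyl member and 29.0 kcal/mol for the propyl member: the two lie 0.9 kcal/mol apart, too close to call.

The cyclopropyl member comes to a barrier of 28.5 kcal/mol in the zero-point-corrected energy, the propyl member to one of 27.0 kcal/mol: the propyl member has the lower barrier, by 1.5 kcal/mol.

Going from electronic energy to the zero-point-corrected energy, the barrier of the cyclopropyl member moves by -1.4 kcal/mol, that of the propyl member by -2.0 kcal/mol; the gap between the two, counted as the propyl member's barrier less the cyclopropyl member's, changes from -0.9 kcal/mol to -1.5 kcal/mol, by 0.6 kcal/mol.

For the 71 pairs counted in this class, which 64 reactions make up, the sizes of the moves have these medians: 1.7 kcal/mol for a barrier, 0.3 kcal/mol for a gap; for eight of ten gaps the move is 0.5 kcal/mol or less; the order that is called in electronic energy, in 50 pairs, stands in the zero-point-corrected energy in 50, is turned round in none and is too close to call in none; this pair is one of those counted.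

With a further pair of the class in view, what the gap is in electronic energy serves as the estimate in the zero-point-corrected energy, and eight of ten stay within 0.5 kcal/mol of that; the barriers themselves move at least twice as far: 1.7 kcal/mol in the median against 0.3 kcal/mol; these numbers leave aside how near the harmonic treatment comes to the truth.

This pair's own move of the gap, 0.6 kcal/mol, lies beyond the 0.5 kcal/mol that covers eight cases of ten; too close to call in electronic energy, the pair's order is called in the zero-point-corrected energy: the propyl member has the lower barrier.

How often such an estimate holds was counted on some computed cases of the class; for further cases it may hold less often.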